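The forecaster could see only the two structures and which bonds change, and it could see no energy, no length and no bond order from the calculation. The reaction as drawn is `C[C:3](=O)[N:7](C)/[C:2](C)=[N:4]/c1ccccc1>>C[C:3](=O)[N:4](c1ccccc1)/[C:2](C)=[N:7]/C`. As drawn, from left to right, this step is a 1,3-shift of an acyl group between the two nitrogens of an amidine. Both sides hold the same atoms, so reactant and product are isomers. On the left, C3 is the carbonyl carbon of the acetyl group and is bonded to N7, which also bears a methyl group. N7 is joined to C2, which carries a methyl group of its own and is doubly bonded to N4, and N4 bears the phenyl ring. On the right, the acetyl group stands on N4 beside the phenyl ring, and C2 is doubly bonded to N7, which keeps its methyl group. C3-N4 forms and C3-N7 breaks. In the drawing, N7-C2 rises to a double bond and C2-N4 drops to a single bond.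

The forecaster pictured the lone pair of N4 reaching C3 inside the one molecule. It reasoned that C3 would be bonded in part to both nitrogens at the saddle point, and that the forming and breaking bonds would change together. The forecaster argued that the phenyl group would delocalize the lone pair of N4, and that N4 would be a weaker nucleophile for that reason. A weaker nucleophile should add to the barrier. The forecaster assumed that N7 would bind the acetyl group well, and that this binding would be largely given up at the saddle point. That loss should add to the barrier as well. The forecaster inferred a value for the barrier from these two costs. The forecaster reasoned that the ring of atoms around C3 would keep both partial bonds long, and that the two should be close in length. The forecaster inferred a distance for each of them, with C3-N7 marginally the longer. The forecaster concluded that the saddle point should be central.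

Now the calculation, and the energies come ahead of the geometry: what follows is electronic energy at ωB97M-V/def2-TZVP on geometries from B3LYP-D3(BJ)/def2-SVP in the gas phase wherever nothing else is named, with each barrier counted from the minimum at the reactant end of the path. The step as a whole carries a reaction energy of 3.9 kcal/mol in electronic energy between the minima at the two ends of the path at ωB97M-V/def2-TZVP//B3LYP-D3(BJ)/def2-SVP in the gas phase. How high is the climb between the two ends? The calculation arrives at a barrier of 31.8 kcal/mol in electronic energy above the minimum at the reactant end of the path at ωB97M-V/def2-TZVP//B3LYP-D3(BJ)/def2-SVP in the gas phase. The blind forecast of 29.0 kcal/mol for the barrier in electronic energy above the minimum at the reactant end of the path at ωB97M-V/def2-TZVP//B3LYP-D3(BJ)/def2-SVP in the gas phase was 2.8 kcal/mol too low.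

What of the bond that breaks? The path starts with C3-N7 at 1.42 Å at the reactant end of the path and reaches C3-N7 at 1.76 Å at the transition state. The forecast of 1.86 Å for C3-N7 was 0.10 Å too long, which counts as a hit. And the bond that forms? The optimised path reaches C3-N4 at 1.74 Å and ends with C3-N4 at 1.41 Å at the product end of the path. The blind forecast of 1.84 Å for C3-N4 at the transition state was 0.10 Å too long, which counts as a hit. C3-N4 at the transition state, 1.74 Å, and C3-N7, 1.76 Å, are about the same.

Distances alone leave open how the electrons are shared out at the saddle point, and the next questions concern charge and bonding. The charges are IAO charges and the bond orders are of Wiberg's kind, in the IAO basis, at B3LYP-D3(BJ)/def2-SVP. The charges begin with 0.43 e on C3 at the reactant end of the path, -0.17 e on N7 and -0.31 e on N4. Next come 0.45 e on C3 at the transition state, -0.23 e on N7 and -0.24 e on N4. The two bonds to C3 come to a bond order of 0.55 for C3-N4 and a bond order of 0.54 for C3-N7. Inside the amidine, the calculation has a bond order of 1.48 for N7-C2 and a bond order of 1.35 for C2-N4. How far has each bond to C3 come? C3-N4 stands at 50% of its change in bond order, and C3-N7 stands at 51% of its change in bond order. C3-N7 and C3-N4 are about equally far along at the transition state. The two forming and breaking bonds have made 50% of their change in bond order on average at the transition state. The blind forecast that the transition state would be central holds: the saddle point is central.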